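Read the groups off the drawing: `C[C@H:9]1[CH2:4][C:8](=O)[O:5]1>>C[CH:9]=[O:5].O=[C:8]=[CH2:4]`. What sits on the reacting atoms? C9 carries a methyl group and one hydrogen, and it is a stereocentre as drawn; C4 is a methylene carbon; C8 is the carbonyl carbon of the lactone, and O5 is the ring oxygen between C8 and C9. As drawn, from left to right, this step is a [2+2] cycloreversion of a beta-lactone to a ketene and a carbonyl compound. How large is the ring in the reactant? You count four atoms. Which bonds go? C4-C9 breaks, and O5-C8 breaks. What becomes of the remaining links? C9-O5 rises to a double bond, and C4-C8 rises to a double bond. What stands on the right? You have `C[CH:9]=[O:5]`, the aldehyde, with the methyl group on C9, and `[CH2:4]=[C:8]=O`, the ketene, with its methylene end at C4. Every barrier is taken from the reactant at its lowest located minimum; one level serves throughout, B3LYP-D3(BJ)/def2-SVP, and the energies are electronic; the structures are the gas-phase ones throughout, and a solvent model is laid on them in single-point calculations. For this step a barrier of 53.3 kcal/mol in a conductor-like polarizable continuum model of acetonitrile stands beside one of 53.7 kcal/mol in the SMD (solvation model based on density) continuum model of acetonitrile, a shift of +0.4 kcal/mol with the change of model. Among the steps counted for the class, 167 in all, a median shift of +0.5 kcal/mol is found, and a span of +0.3 kcal/mol to +0.8 kcal/mol for eight of ten; this step, itself counted, lies within that span. Turning to a further step of this class, its barrier in the conductor-like model of acetonitrile plus 0.5 kcal/mol stands for the one in the SMD model of acetonitrile; the margin that goes with the estimate is 0.3 kcal/mol, the farthest that the span runs from its median; the margin takes up the spread of the shift: how near a continuum model comes to a real solvent is another matter; the margin of this class is larger than half of its median shift (0.3 kcal/mol against 0.5 kcal/mol): in eight of ten counted steps the barrier shifts the same way, by +0.3 kcal/mol at one end and +0.8 kcal/mol at the other. With this step's own numbers the rule reads 53.3 kcal/mol plus 0.5 kcal/mol, or 53.8 kcal/mol, beside 53.7 kcal/mol computed in the SMD model of acetonitrile, so that 0.1 kcal/mol lies between the two, inside the margin; with nothing added the gap would be 0.4 kcal/mol.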